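The one bond to be made in `C[c:2]1o[cH:7][c:1](N)[cH:9]1>>C[C@:2]12O[C@H:7]1[C:1](N)=[CH:9]2` is C2-C7, and the three others that change, C2-C9, C1-C9 and C1-C7, stay in place and alter their order. What is called its class here: steps of two public data sets, computed anew, whose bonds form, break and change in order between the same elements and in the same pattern as this one's. The reactant is a furan, a five-membered ring of four carbons and one oxygen. Going round the ring from the oxygen, the atoms are C2, C9, C1 and C7, and C7 closes back onto the oxygen. In its alternating form the ring holds two carbon-carbon double bonds, C2-C9 and C1-C7, joined through the single bond C1-C9. C2 stands next to the oxygen and carries a methyl group. C7 stands on the other side of the oxygen and carries a hydrogen. C1 carries an amino group, and C9 carries a hydrogen. C2 and C7 share the oxygen as a neighbour, and in the reactant they have no bond to each other. The atoms are the same on both sides of the arrow, so the step is the isomerisation of a single molecule. No bond has to be broken, and both bonds from the oxygen to carbon remain in the product. The new bond C2-C7 closes two rings that share it: a three-membered ring of C2, C7 and the oxygen, and a four-membered all-carbon ring of C2, C7, C1 and C9. C2-C9 drops to a single bond, C1-C7 drops to a single bond, and C1-C9 rises to a double bond. C2 now bears the methyl group, the oxygen, C7 and C9, and C7 bears the oxygen, C2, C1 and its hydrogen. Both are drawn as stereocentres. On geometries from B3LYP-D3(BJ)/def2-SVP throughout: electronic energies in the gas phase, with barriers from the minimum at the reactant end of the path. At M06-2X/def2-TZVP this step's barrier is 91.5 kcal/mol, at ωB97M-V/def2-TZVP 90.2 kcal/mol: a move by -1.3 kcal/mol. Over 59 steps of the class, computed alike, that change has a median of -1.2 kcal/mol; its middle eight tenths run from -2.1 kcal/mol to -0.6 kcal/mol: this step lies inside that span. A next step of this class computed alike: its barrier at M06-2X/def2-TZVP plus the class's median, give or take 0.9 kcal/mol, is what to expect at ωB97M-V/def2-TZVP: it held in eight of ten or more of these steps. This step's own sum, 90.3 kcal/mol, misses its barrier at ωB97M-V/def2-TZVP by 0.1 kcal/mol: within the allowance; taken as it is, the barrier at M06-2X/def2-TZVP misses that at ωB97M-V/def2-TZVP by 1.3 kcal/mol; this step is itself among the 59 steps counted.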